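You are looking at one step, so keep the labels in view: `c1cccc2c1n(Cc1ccc(cc1)Cl)c(C[C@@](CC)(C)C[C@@:5]([O-:6])([NH+:1]1CCCC1)OCC(F)(F)F)n2.[nH:7]1cccc[c:8]1=[O:9]>>C[C@@](C[C@:5]([OH:6])(OCC(F)(F)F)[N:1]1CCCC1)(Cc1n(c2ccccc2n1)Cc1ccc(Cl)cc1)CC.c1c[c:8]([OH:9])[n:7]cc1`.

The forecaster reasoned that a charge pair like this one would be poorly stabilised in the gas phase. The alkoxide should be a strong base, and the ammonium next to it should be a strong acid. Neutralising the pair should release a lot of energy. What would that mean for the barrier? The forecaster pictured substrate and pyridone as one tightly bound ring that would place both protons well for transfer. Little movement of the heavy atoms should be needed. The forecaster judged that both points would keep the barrier down.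

And where should the protons sit at the top of the climb? The forecaster reasoned that H7 would move first, toward O6 as the most basic site. That should leave O9 anionic and ready to take H1 from N1. The forecaster argued that this transfer would release energy, and it reasoned that the saddle point would lie on the early side for H1. H1 should be stretched from N1, and it should stay closer to N1 than to O9. Keep those expectations in mind while you turn to the numbers.

As drawn, the step is a proton relay by way of 2-pyridone that turns a zwitterionic tetrahedral adduct into the neutral one. A neural network potential named OrbMol v2 gave energies and structures. Barriers start from the path's first minimum, as gas-phase electronic energy; in that minimum the molecules lie together as one complex.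

So how large is the barrier? The calculation shows a 4.9 kcal/mol barrier. The blind guess of 3.0 kcal/mol for the barrier was 1.9 kcal/mol too low. And what is the energy balance of the step? It comes to a reaction energy of -1.0 kcal/mol, from start to end of the path, with the products together as one complex. At this level, and from complex to complex, the step releases less energy than the forecaster expected from neutralising the charge pair. Only one starting conformer and arrangement of the partners was followed.

Now leave the energies and turn to the geometry. Look at the substrate again: O6 bears the negative charge and N1 the positive one, and both sit on C5. The pyridone holds H7 on N7. What do the two protons look like on the reactant side? There you find N1-H1 of length 1.04 Å at the path's start and an N7-H7 distance of 1.05 Å at the reactant end.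

Now take H7, bonded to N7 in the reactant and to O6 in the product. The saddle point has N7-H7 measuring 1.36 Å at the transition state and an O6-H7 distance of 1.15 Å at the saddle. On the product side, the two new bonds show O6-H7 measuring 0.99 Å at the path's product end and an H1-O9 distance of 1.01 Å in the path's last minimum.

GFN2-xTB supplied the bond orders, of Wiberg's kind. What do these say about the saddle point? For H7 you get a bond order of 0.36 for N7-H7 in the transition structure and a bond order of 0.51 for O6-H7. Among the heavy atoms you get a bond order of 1.12 for C5-O6, a bond order of 0.82 for C5-N1 and a bond order of 1.37 for O9-C8. For H1 the calculation gives a bond order of 0.67 for N1-H1 and a bond order of 0.22 for H1-O9.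

And the lengths around H1, bonded to N1 in the reactant and to O9 in the product? The saddle point has N1-H1 measuring 1.11 Å at the saddle point. The forecast of 1.20 Å for N1-H1 came out 0.09 Å too long. On the O9 side you find an H1-O9 separation of 1.45 Å in the transition structure. The guess of 1.38 Å for H1-O9 was 0.07 Å too short. The potential aims to copy ωB97M-V with def2-TZVPD. A shift fitted to DFT on related steps lowered the energy of the saddle point by three tenths of a kcal/mol. Zero-point energy is left out of the electronic energies, and a hydrogen moves in this step.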